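In `[CH2:4]=[S+:5][O-:6].C[C:1]#[C:8]C(F)(F)F>>C[C:1]1=[C:8](C(F)(F)F)[O:6][S:5][CH2:4]1`, the two bonds to be made are C4-C1 and O6-C8, and no bonded pair of atoms is drawn apart on the right. As drawn, from left to right, this step is a 1,3-dipolar cycloaddition of a sulfine (a thiocarbonyl oxide) to an alkyne. The left side holds two molecules. The sulfine is a chain of three heavy atoms: C4 is a methylene carbon doubly bonded to S5, S5 bears a formal positive charge, and O6, singly bonded to S5, bears a formal negative charge. The alkyne is a chain of four carbons with the triple bond C1-C8 at its centre; C1 bears a methyl group and C8 a trifluoromethyl group. The right side holds one neutral molecule, a five-membered ring that runs through C1, C8, O6, S5 and C4. The methylene carbon C4 is attached there to the methyl-bearing C1, and O6 to the trifluoromethyl-bearing C8. C4-S5 drops to a single bond, and S5 carries no formal charge in the ring. C1-C8 stands as the double bond of the ring. By reaction energy is meant the difference between the separate, relaxed molecules of the two sides; the geometries come from B3LYP-D3(BJ)/def2-SVP and stay the same at both levels; all energies are electronic energies in the gas phase. The reaction energy of this step is -63.1 kcal/mol at B3LYP-D3(BJ)/def2-SVP, -50.5 kcal/mol at ωB97M-V/def2-TZVP: a shift of +12.6 kcal/mol. Over 679 counted steps of this class, the median shift is +11.6 kcal/mol, with eight of ten between +9.0 kcal/mol and +13.7 kcal/mol; this step, one of those counted, lies inside that span. For a further step in this class, the reaction energy at ωB97M-V/def2-TZVP is estimated as the one at B3LYP-D3(BJ)/def2-SVP plus 11.6 kcal/mol, with a margin of 2.6 kcal/mol, as far as that span reaches from the median; the margin is on the shift between the two levels alone, not on how accurate either level is. For this step the rule yields -63.1 kcal/mol plus 11.6 kcal/mol, that is -51.5 kcal/mol; at ωB97M-V/def2-TZVP the calculation gives -50.5 kcal/mol, 1.0 kcal/mol away, inside the margin.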